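`C[C:2]#[N+:8][S-:3].C[C:5](C)=[CH:4]CC#N>>C[C:2]1=[N:8][S:3][C:5](C)(C)[C@@H:4]1CC#N`

`C[C:2]#[N+:8][S-:3].COC[CH:4]=[C:5](C)C>>COC[C@@H:4]1[C:2](C)=[N:8][S:3][C:5]1(C)C`

Each of the two reactions drawn here, read from left to right, is a 1,3-dipolar cycloaddition of a nitrile sulfide to an alkene.

The cyanomethyl member and the methoxymethyl member share one nitrile sulfide: a methyl group stands on C2, C2 is triply bonded to N8, and S3 is attached to N8, with the formal positive charge on N8 and the formal negative charge on S3. They also share the trisubstituted alkene core, in which C5 bears two methyl groups and is doubly bonded to C4, which bears one hydrogen. In each reaction two bonds form: C2-C4 joins the nitrile carbon to one alkene carbon, and S3-C5 joins the sulfur to the other. C2-N8 drops to a double bond and C4-C5 drops to a single bond; as drawn, no bond breaks outright.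

The one group changed is the substituent on C4, an atom that receives a new bond. In the cyanomethyl member a methylene bearing a cyano group stands there; in the methoxymethyl member, a methylene bearing a methoxy group. Each product is a five-membered ring of three carbons, one nitrogen and one sulfur. In both products the ring holds a carbon-nitrogen double bond, a nitrogen-sulfur bond and a carbon bearing two methyl groups, and the changed group stands on the ring carbon C4.

Either member's barrier starts from the separated molecules; at 1.0 kcal/mol or less a gap counts as too close to call; the barriers are given in electronic energy, in the gas phase; the geometries come from B3LYP-D3(BJ)/def2-SVP for both levels.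

At B3LYP/def2-SVP, the cyanomethyl member has a barrier of 16.4 kcal/mol and the methoxymethyl member one of 14.3 kcal/mol; the methoxymethyl member's is the lower by 2.1 kcal/mol.

The cyanomethyl member comes to a barrier of 5.7 kcal/mol at B3LYP-D3(BJ)/def2-SVP, the methoxymethyl member to one of 4.7 kcal/mol, a gap of 1.0 kcal/mol: too close to call.

Going from B3LYP/def2-SVP to B3LYP-D3(BJ)/def2-SVP, the barrier of the cyanomethyl member moves by -10.7 kcal/mol, that of the methoxymethyl member by -9.6 kcal/mol; the gap, the methoxymethyl member's barrier less the cyanomethyl member's, goes from -2.1 kcal/mol to -1.0 kcal/mol: a move of 1.1 kcal/mol.

With 522 pairs of 364 reactions of this class counted, the same change of level moves a barrier by 9.3 kcal/mol in the median and a pair's gap by 0.6 kcal/mol, sizes without sign; eight of ten gaps move by 1.8 kcal/mol or less; of the 317 pairs whose gap is called at B3LYP/def2-SVP, the order at B3LYP-D3(BJ)/def2-SVP is the same in 227, the reverse in 8 and too close to call in 82; this pair is one of those counted.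

For a further pair of this class, what the gap is at B3LYP/def2-SVP serves as the estimate at B3LYP-D3(BJ)/def2-SVP, and eight of ten stay within 1.8 kcal/mol of that; a barrier by itself moves by 9.3 kcal/mol in the median, at least twice as far as a gap (0.6 kcal/mol); none of these numbers says how accurate either level is.

The gap of this pair moves by 1.1 kcal/mol, which lies within the 1.8 kcal/mol that covers eight cases of ten; the pair's order, called at B3LYP/def2-SVP, comes too close to call at B3LYP-D3(BJ)/def2-SVP.

How often such an estimate holds was counted on some computed cases of the class; for further cases it may hold less often.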